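Read the groups off the structures: `CN(C)C(=O)[CH:3]=[N+:4]=[N-:7].C[C:9]#[C:1]CO>>CN(C)C(=O)[C@H:3]1[N:4]=[N:7][C:1](CO)=[C:9]1C`. C3 carries one hydrogen and the dimethylamide group, and it is bonded to N4, which is bonded to the end nitrogen N7. In the alkyne, C9 carries a methyl group and C1 a hydroxymethyl group.

Which bonds must change? C3-C9 and N7-C1 form, and they close a ring of five atoms: C3, N4, N7, C1 and C9. C3-N4 drops to a single bond. C9-C1 is drawn triple on the left and double on the right.

The step drawn here, read from left to right, is a 1,3-dipolar cycloaddition of a diazo compound to an alkyne.

Where does the saddle point come from? The saddle point and the minima on both sides were optimised at B3LYP-D3(BJ)/def2-SVP in gas phase. At the saddle point the reacting atoms form a ring of five atoms. The arrangement there is s-trans: the carbonyl group on C3 has its oxygen on the side of its bond to C3 away from the double bond C3-N4. Every other level is a single point on these structures.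

How high is the barrier, and how far does the number differ from level to level? Unless something else is named, barriers are counted from the separated molecules and given in electronic energy, in the gas phase, at B3LYP-D3(BJ)/def2-SVP. The step has a barrier that comes to 15.9 kcal/mol in electronic energy above the separated molecules at B3LYP-D3(BJ)/def2-SVP in the gas phase.

What do the single points give, one level after another? With the dispersion term left out, the step has a barrier that comes to 25.0 kcal/mol in electronic energy above the separated molecules at B3LYP/def2-SVP//B3LYP-D3(BJ)/def2-SVP in the gas phase. A further basis set brings a barrier that comes to 19.0 kcal/mol in electronic energy above the separated molecules at B3LYP-D3(BJ)/def2-TZVP//B3LYP-D3(BJ)/def2-SVP in the gas phase. A second functional yields a barrier that comes to 18.2 kcal/mol in electronic energy above the separated molecules at PBE0-D3(BJ)/def2-TZVP//B3LYP-D3(BJ)/def2-SVP in the gas phase. The last level brings a barrier that comes to 18.0 kcal/mol in electronic energy above the separated molecules at M06-2X/6-31G(d)//B3LYP-D3(BJ)/def2-SVP in the gas phase.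

What do the same levels give for the whole step? The level of the geometry yields a -51.6 kcal/mol reaction energy in electronic energy between the separate, relaxed molecules of the two sides at B3LYP-D3(BJ)/def2-SVP in the gas phase. With the dispersion term left out, the step shows a -43.6 kcal/mol reaction energy in electronic energy between the separate, relaxed molecules of the two sides at B3LYP/def2-SVP//B3LYP-D3(BJ)/def2-SVP in the gas phase. The further basis set brings a -44.4 kcal/mol reaction energy in electronic energy between the separate, relaxed molecules of the two sides at B3LYP-D3(BJ)/def2-TZVP//B3LYP-D3(BJ)/def2-SVP in the gas phase. The second functional yields a -54.3 kcal/mol reaction energy in electronic energy between the separate, relaxed molecules of the two sides at PBE0-D3(BJ)/def2-TZVP//B3LYP-D3(BJ)/def2-SVP in the gas phase. The last level brings a -55.7 kcal/mol reaction energy in electronic energy between the separate, relaxed molecules of the two sides at M06-2X/6-31G(d)//B3LYP-D3(BJ)/def2-SVP in the gas phase.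

How far does each barrier stand from the one at the level of the geometry? For the dispersion term, at B3LYP-D3(BJ)/def2-SVP, in electronic energy, the D3(BJ) dispersion term lowers the barrier, counted from the separated molecules, by 9.1 kcal/mol. Next in the same order, with B3LYP-D3(BJ)/def2-SVP as the reference, B3LYP-D3(BJ)/def2-TZVP//B3LYP-D3(BJ)/def2-SVP gives a barrier, counted from the separated molecules, that is 3.1 kcal/mol higher, in electronic energy in the gas phase. For the second functional, with B3LYP-D3(BJ)/def2-SVP as the reference, PBE0-D3(BJ)/def2-TZVP//B3LYP-D3(BJ)/def2-SVP gives a barrier, counted from the separated molecules, that is 2.3 kcal/mol higher, in electronic energy in the gas phase. And for the last level, with B3LYP-D3(BJ)/def2-SVP as the reference, M06-2X/6-31G(d)//B3LYP-D3(BJ)/def2-SVP gives a barrier, counted from the separated molecules, that is 2.1 kcal/mol higher, in electronic energy in the gas phase.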